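`CC(C)(N)[CH:3]([OH:9])[CH:8]=[O:7]`

Six reacting atoms, C3, H3, C8, O7, H9 and O9, form the ring in which the bonds change at the saddle point of this step: `CC(C)(N)[CH:3]([OH:9])[CH:8]=[O:7]>>CC(C)(N)[C:3](=[O:9])[CH2:8][OH:7]`. The steps classed with this one are steps that start from one molecule, taken from two public data sets and computed anew; they share one pattern of bonds with it: a carbon-hydrogen bond forms, a hydrogen-oxygen bond forms, a carbon-hydrogen bond breaks, a hydrogen-oxygen bond breaks, a carbon-oxygen single bond becomes a double bond and a carbon-oxygen double bond becomes a single bond. Membership goes by the changing bonds and by which of them share an atom, not by what else the molecule bears; the largest member has 10 non-hydrogen atoms. The reactant is an open-chain aldehyde with a hydroxyl group on the neighbouring carbon, and it bears no formal charge. C8 is the aldehyde carbon: it carries one hydrogen, a double bond to O7 and a single bond to C3. C3 carries H3, the hydroxyl oxygen O9 with its hydrogen H9, and a quaternary carbon that bears two methyl groups and an amino group. Two hydrogens change their partners in this step. H3 leaves C3 for C8: C3-H3 breaks and C8-H3 forms. H9 leaves O9 for O7: O9-H9 breaks and O7-H9 forms. Between the carbons and their oxygens, C3-O9 rises to a double bond and C8-O7 drops to a single bond. The product is a ketone with its carbonyl group at C3, and C8 is now a methylene carbon that bears a hydroxyl group. The two barriers told here count from the minimum at the reactant end of the path; in this class one molecule passes through the saddle point; all at B3LYP-D3(BJ)/def2-SVP in the gas phase, the geometries and harmonic frequencies too. The energy that vibrations keep at absolute zero, the zero-point energy, differs between starting point and saddle point: that difference is added to the electronic barrier. -3.4 kcal/mol: that is the correction of this step, whose barrier is 39.2 kcal/mol in electronic energy and 35.8 kcal/mol with zero-point energy. Among 76 steps of this class the correction runs from -5.1 kcal/mol to -3.3 kcal/mol in four cases of five, with -4.2 kcal/mol as its median; the step told here lies inside that range. An estimate for a further step of the class: its electronic barrier with 4.2 kcal/mol taken off, give or take 0.9 kcal/mol; at least four counted steps in five bear that out. Here: 39.2 kcal/mol less 4.2 kcal/mol leaves 35.0 kcal/mol, against 35.8 kcal/mol computed: 0.8 kcal/mol apart, inside the margin.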